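`CC[B:5](CC)[CH2:2][C:6](c1ccncc1)=[O:9]>>CC[B:5](CC)[O:9][C:6](c1ccncc1)=[CH2:2]`

`CC[B:5](CC)[CH2:2][C:6](C1OCCO1)=[O:9]>>CC[B:5](CC)[O:9][C:6](C1OCCO1)=[CH2:2]`

Read from left to right, both reactions drawn here are of one class: each is a 1,3-shift of boron from carbon to oxygen in an alpha-boryl ketone.

The two structures differ in one group, the substituent on C6: a pyridine ring in the 4-pyridyl member and a dioxolane ring in the 1,3-dioxolan-2-yl member. The 4-pyridyl group is a six-membered ring with one nitrogen, bonded to C6 through the ring carbon opposite that nitrogen. The 1,3-dioxolan-2-yl group is a five-membered ring with two oxygens, bonded to C6 through the ring carbon that lies between them. The rest is common to both reactants: each is a ketone with C6 as its carbonyl carbon and O9 as its carbonyl oxygen, and C6 also carries the methylene carbon C2, which is bonded to B5, a boron atom with two ethyl groups. In both reactions the B5-O9 bond forms and the B5-C2 bond breaks. C2-C6 rises to a double bond, and C6-O9 drops to a single bond. The changed group stands on C6, the atom between C2 and O9, next to both atoms that exchange a bond to boron. Each product is a boron enolate: an alkene with C2 as its methylene end, and C6 bearing the changed group and O9, which is bonded to B5.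

At 1.0 kcal/mol or less a gap counts as too close to call; the geometries come from B3LYP-D3(BJ)/def2-SVP for both levels; for either member a barrier is the height above the reactant at its lowest located minimum; the kind of energy and the medium stay the same throughout: electronic energy, in the gas phase.

At B3LYP-D3(BJ)/def2-SVP, the 4-pyridyl member has a barrier of 9.0 kcal/mol and the 1,3-dioxolan-2-yl member one of 15.7 kcal/mol: the two lie 6.7 kcal/mol apart, and the 4-pyridyl member has the lower barrier.

The 4-pyridyl member comes to a barrier of 11.0 kcal/mol at B3LYP-D3(BJ)/def2-TZVP, the 1,3-dioxolan-2-yl member to one of 15.8 kcal/mol; the 4-pyridyl member's is the lower by 4.8 kcal/mol.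

Going from B3LYP-D3(BJ)/def2-SVP to B3LYP-D3(BJ)/def2-TZVP, the barrier of the 4-pyridyl member moves by +2.0 kcal/mol, that of the 1,3-dioxolan-2-yl member by +0.1 kcal/mol; taken as the 1,3-dioxolan-2-yl member's barrier less the 4-pyridyl member's, the gap is +6.7 kcal/mol at B3LYP-D3(BJ)/def2-SVP and +4.8 kcal/mol at B3LYP-D3(BJ)/def2-TZVP, a move of 1.9 kcal/mol.

Over 30 counted pairs, made of 35 reactions of this class, a gap moves by 0.4 kcal/mol in the median where a barrier moves by 1.6 kcal/mol (sizes alone), and by 0.8 kcal/mol or less in eight pairs of ten; 23 of the pairs have a gap that is called at B3LYP-D3(BJ)/def2-SVP: at B3LYP-D3(BJ)/def2-TZVP the order is kept in 20 of these, turned round in none and too close to call in 3; the class's count takes in this pair too.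

For a further pair of this class, the estimate of the gap at B3LYP-D3(BJ)/def2-TZVP is the gap at B3LYP-D3(BJ)/def2-SVP, to within 0.8 kcal/mol in eight cases of ten; the barriers themselves move at least twice as far: 1.6 kcal/mol in the median against 0.4 kcal/mol; these numbers leave aside how near either level comes to the truth.

The gap of this pair moves by 1.9 kcal/mol, which lies beyond the 0.8 kcal/mol that covers eight cases of ten; and the order stands: the lower barrier is the 4-pyridyl member's at B3LYP-D3(BJ)/def2-SVP and at B3LYP-D3(BJ)/def2-TZVP.

How often such an estimate holds was counted on some computed cases of the class; for further cases it may hold less often.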